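Which bonds have to be made and broken in `C/[N:5]=[N+:4](\C)[N-:7]C(=O)C(F)(F)F.C[C:8]([N+](=O)[O-])=[CH2:2]>>C[N:5]1[N:4](C)[N:7](C(=O)C(F)(F)F)[C@@:8](C)([N+](=O)[O-])[CH2:2]1`?

The step drawn here, read from left to right, is a 1,3-dipolar cycloaddition of an azimine to an alkene.

Two bonds form, N5-C2 and N7-C8. N5-N4 drops to a single bond, and C2-C8 drops to a single bond. The drawing shows no atom leaving its partner.

What does each molecule bring to these bonds? The azimine `C/[N:5]=[N+:4](\C)[N-:7]C(=O)C(F)(F)F` is a chain of three nitrogen atoms, with N5 doubly bonded to N4 and N7 singly bonded to N4. N4 carries the positive formal charge of the chain and N7 the negative one. A methyl group sits on N5, another on N4, and a trifluoroacetyl group on N7. The alkene `C[C:8]([N+](=O)[O-])=[CH2:2]` has its double bond between C2 and C8. C2 is a methylene end, and C8 carries a methyl group and a nitro group.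

What is drawn on the product side? In `C[N:5]1[N:4](C)[N:7](C(=O)C(F)(F)F)[C@@:8](C)([N+](=O)[O-])[CH2:2]1` a five-membered ring holds three nitrogen atoms and two carbon atoms, and the formal charges on N4 and N7 are gone. C8 is a stereocentre, drawn in one configuration.

What shape does the transition state take? At the saddle point the reacting atoms form a ring of five atoms, and the transition state is exo, with the nitro group as the reference group.

Barriers are heights above the separated molecules; every structure stays as optimised in the gas phase; a solvent model changes the energy alone; barriers are told in electronic energy, at B3LYP-D3(BJ)/def2-SVP.

In a conductor-like polarizable continuum model of acetonitrile this step's barrier is 7.1 kcal/mol; in the SMD (solvation model based on density) continuum model of acetonitrile it is 5.8 kcal/mol, a shift of -1.3 kcal/mol with the change of model.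

With 224 steps of this class counted, this change of model moves the barrier by -0.7 kcal/mol in the median; -1.2 kcal/mol to -0.3 kcal/mol covers eight of ten steps; this step belongs to those counted and lies below that span.

Should a further step of the class come up, the barrier in the conductor-like model of acetonitrile less 0.7 kcal/mol serves as the estimate of the one in the SMD model of acetonitrile, the margin being 0.5 kcal/mol, the farthest that the span runs from its median; what the margin covers is the shift's spread among the counted steps, not a model's error; more than half of the median shift is margin here (0.5 kcal/mol of 0.7 kcal/mol): the direction carries to a further step, the size much less so.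

Taking this step as the case, 7.1 kcal/mol less 0.7 kcal/mol is 6.4 kcal/mol, while the SMD model of acetonitrile gives 5.8 kcal/mol, so that 0.6 kcal/mol lies between the two, outside the margin; had nothing been taken off, 1.3 kcal/mol would lie between the two. On the same geometries the more reliable ωB97M-V/def2-TZVP puts this step's gas-phase barrier 7.7 kcal/mol higher than B3LYP-D3(BJ)/def2-SVP does.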